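Notes to self on this ring closure, starting from the drawing. The reactant `C/[CH:6]=[CH:7]\C[N:2]=[C:8]=N` is one chain: a methyl group on C6, the C7-C6 double bond, a methylene group between C7 and N2, then N2 doubly bonded to C8, and C8 doubly bonded to a terminal nitrogen that carries no label. The alkene and the cumulated nitrogen-carbon-nitrogen unit belong to the same molecule, with a single methylene group as the link.

The product `[H]/N=[C:8]1\[N:2]2C[CH:7]2[CH:6]1C` is bicyclic. The bond C6-C8 forms and the bond C7-N2 forms, both in the same step. In the drawing C7-C6 drops to a single bond, and N2-C8 drops to a single bond as well. The terminal nitrogen stays doubly bonded to C8 and ends up as an imine outside the rings, now drawn with a hydrogen. N2, C7 and the methylene carbon make a three-membered ring in the product; N2, C8, C6 and C7 make a four-membered ring that shares N2 and C7 with it. The methyl group remains on C6, next to the imine carbon.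

At the saddle point the reacting atoms C6, C7, N2 and C8 form a ring of four atoms. Geometries of the saddle point and of the minima on both sides come from B3LYP-D3(BJ)/def2-SVP; the other levels are single points on those structures.

Questions I want answered. How high is the climb to this four-atom ring? What does the step cost or return between the two minima? How does each number differ from one level to the next?

Convention for the energies: what follows is electronic energy at B3LYP-D3(BJ)/def2-SVP in the gas phase wherever nothing else is named, with each barrier counted from the minimum at the reactant end of the path. For the climb, the geometry's own level yields a barrier in electronic energy above the minimum at the reactant end of the path at B3LYP-D3(BJ)/def2-SVP in the gas phase that comes to 56.5 kcal/mol. Between the ends of the path it has a 23.3 kcal/mol reaction energy in electronic energy between the minima at the two ends of the path at B3LYP-D3(BJ)/def2-SVP in the gas phase.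

Next, the level whose name lacks the dispersion term, with the basis set kept. There the single points come out with a barrier in electronic energy above the minimum at the reactant end of the path at B3LYP/def2-SVP//B3LYP-D3(BJ)/def2-SVP in the gas phase that comes to 57.2 kcal/mol, alongside a 23.0 kcal/mol reaction energy in electronic energy between the minima at the two ends of the path at B3LYP/def2-SVP//B3LYP-D3(BJ)/def2-SVP in the gas phase. Against the geometry's own level, going from B3LYP-D3(BJ)/def2-SVP to B3LYP/def2-SVP//B3LYP-D3(BJ)/def2-SVP, in electronic energy in the gas phase, moves the barrier, counted from the minimum at the reactant end of the path, by 0.6 kcal/mol, which counts as about the same.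

Now the two levels with the other basis set. One of them puts the saddle point at a barrier in electronic energy above the minimum at the reactant end of the path at M06-2X/def2-TZVP//B3LYP-D3(BJ)/def2-SVP in the gas phase that comes to 59.3 kcal/mol. Its value for the whole step is an 18.1 kcal/mol reaction energy in electronic energy between the minima at the two ends of the path at M06-2X/def2-TZVP//B3LYP-D3(BJ)/def2-SVP in the gas phase. As for the shift, going from B3LYP-D3(BJ)/def2-SVP to M06-2X/def2-TZVP//B3LYP-D3(BJ)/def2-SVP, in electronic energy in the gas phase, raises the barrier, counted from the minimum at the reactant end of the path, by 2.8 kcal/mol.

The remaining level has a barrier in electronic energy above the minimum at the reactant end of the path at ωB97M-V/def2-TZVP//B3LYP-D3(BJ)/def2-SVP in the gas phase that comes to 56.9 kcal/mol. For the two minima it finds a 16.7 kcal/mol reaction energy in electronic energy between the minima at the two ends of the path at ωB97M-V/def2-TZVP//B3LYP-D3(BJ)/def2-SVP in the gas phase. In the barrier, going from B3LYP-D3(BJ)/def2-SVP to ωB97M-V/def2-TZVP//B3LYP-D3(BJ)/def2-SVP, in electronic energy in the gas phase, moves the barrier, counted from the minimum at the reactant end of the path, by 0.4 kcal/mol, which counts as about the same.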